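Start with what is drawn, and claim nothing more. The ethyl member joins `CCc1ccco1` to `O=CCF`; the chloro member joins `Clc1ccco1` to the same aldehyde. The labelled reaction of the ethyl member is `CC[c:7]1o[cH:1][cH:6][cH:2]1.FC[CH:8]=[O:4]>>CC[C@@:7]12O[C@@H:1]([CH:6]=[CH:2]1)[O:4][C@@H:8]2CF`. Two bonds form, C7-C8 and C1-O4. The varied group sits on C7, an atom that gains a bond, and the fluoromethyl group sits on C8, its partner in that bond. Nothing else differs between the two reactions.

What could one foresee from this alone? From the structures the aldehyde would be the electron-poor partner, and the furan would supply the electrons. The forecaster reasoned that the ethyl group would push electron density into C7. The forecaster argued that the chloro group would do the opposite by inductive withdrawal. It thought that the lone pairs of chlorine would donate to the neighbouring carbons and that this donation would be largely lost as C7 turned tetrahedral. The forecaster concluded that the ethyl member would have the lower barrier and that the chloro member would lie above it.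

Unless the sentence names something else, read every energy as electronic energy at ωB97M-V/def2-TZVP on geometries from B3LYP-D3(BJ)/def2-SVP in the gas phase and every barrier as measured from the separated molecules. The members are compared by their exo transition states, and the endo ones are left out. On the direction of the effect, the blind forecast that the ethyl member would have the lower barrier holds: the barrier in electronic energy above the separated molecules at ωB97M-V/def2-TZVP//B3LYP-D3(BJ)/def2-SVP in the gas phase for the ethyl member, 21.7 kcal/mol, is lower than that for the chloro member, 23.3 kcal/mol. The size comes next: the barrier in electronic energy above the separated molecules at ωB97M-V/def2-TZVP//B3LYP-D3(BJ)/def2-SVP in the gas phase of the chloro member lies 1.6 kcal/mol above that of the ethyl member. The blind forecast of 2.5 kcal/mol for the gap by which the ethyl member would lie below the other, both barriers taken in electronic energy above the separated molecules at ωB97M-V/def2-TZVP//B3LYP-D3(BJ)/def2-SVP in the gas phase, came out 0.9 kcal/mol too large, which counts as a hit.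

What has to be known now is what each transition state looks like. The bond orders are of Wiberg's kind, in the IAO basis and the charges are IAO charges, at B3LYP-D3(BJ)/def2-SVP. Where on the path does each saddle point stand? The transition state is central in both members. How far have C7-C8 and C1-O4 come, and what do the other reacting atoms carry? The two members are about the same in the share of its change in bond order that C7-C8 has made, the share of its change in bond order that C1-O4 has made, the charge on C1, the charge on C8 and the charge on O4, all at the transition state. Then C7 itself, the atom that bears the varied group: what charge does it carry? The charge on C7 at the transition state of the chloro member, 0.13 e, is more negative than that at the transition state of the ethyl member, 0.17 e.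

Where does each step end: in `CC[C@@]12C=C[C@@H](O[C@@H]1CF)O2` for the ethyl member, in `FC[C@@H]1O[C@H]2C=C[C@]1(Cl)O2` for the chloro member, and with what energy? The reaction energy in electronic energy between the separate, relaxed molecules of the two sides at ωB97M-V/def2-TZVP//B3LYP-D3(BJ)/def2-SVP in the gas phase for the ethyl member, -2.5 kcal/mol, and that for the chloro member, -2.7 kcal/mol, are about the same. A sceptic wants one further pair of barriers before stopping. The barrier in electronic energy above the separated molecules at B3LYP-D3(BJ)/def2-SVP in the gas phase for the chloro member, 20.8 kcal/mol, is higher than that for the ethyl member, 19.0 kcal/mol.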